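`O=C[C:6]1=[C:1](Cl)[C@H:2]2CC[C@@H:4]1[C:8]2=[O:3]`

The ketone carbon C8 carries O3 and stands between two ring carbons, C2 and C4, in the structure on the left of `O=C[C:6]1=[C:1](Cl)[C@H:2]2CC[C@@H:4]1[C:8]2=[O:3]>>O=C[C:6]1=[CH:4]CC[CH:2]=[C:1]1Cl.[C-:8]#[O+:3]`. C2 and C4 each bear one hydrogen, and a chain of two methylene groups joins them on one side. On the other side they are joined through C1 and C6, which share a double bond. C1 bears the chlorine and is bonded to C2, while C6 bears the formyl group and is bonded to C4. The chlorine and the formyl group thus sit one atom away from the carbons bonded to C8, and neither group stands on a bond that breaks. The two carbons are also unlike as drawn: C2 has the chlorine-bearing carbon as its neighbour, and C4 has the formyl-bearing carbon.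

The step drawn here, read from left to right, is a cheletropic loss of carbon monoxide from a cyclic ketone to a diene.

Two bonds break, C2-C8 and C4-C8. C2-C1 rises to a double bond and C6-C4 rises to a double bond, while C1-C6 drops to a single bond. C8-O3 is drawn double on the left and triple on the right. The ring that remains is six-membered and keeps both the chlorine and the formyl group.

The forecaster reasoned that the bridged skeleton would part with carbon monoxide easily. It argued that the triple bond of the departing fragment and the conjugation of the new diene with the formyl group would give the step a large driving force. From this picture it guessed a figure for the barrier. The forecaster judged that so strong a driving force should place the transition state early. The forecaster thought that the chlorine on C1 and the formyl group on C6 would make the two sides of the molecule inequivalent. It mistakenly supposed that partial cleavage at C4 should leave allylic character that the formyl group on the neighbouring C6 could delocalize, though C6 is the middle carbon of that allyl unit and a charge or radical does not spread into a group there. It therefore expected C4-C8 to lengthen slightly ahead of C2-C8. It also expected a single transition state and a path in one stage with no intermediate plateau.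

Those expectations can now be set against the path itself. The level is B3LYP-D3(BJ)/def2-SVP in the gas phase and the energies are given in electronic energy, unless something else is named; a barrier is counted from the minimum at the reactant end of the path. The bond orders are of Wiberg's kind, in the IAO basis.

The place to look is the pair of bonds from C8 into the ring, with their lengths and their bond orders. 4% into the stretch of the path in which the bonds change, the electronic energy at B3LYP-D3(BJ)/def2-SVP in the gas phase stands at 9.3 kcal/mol above the minimum at the reactant end of the path; C2-C8 is 1.70 Å long (bond order 0.79), C4-C8 is 1.56 Å long (0.90).

Where on the path does the energy reach its top? The transition state lies at 55% of the stretch of the path in which the bonds change. As for the place of this saddle point, the blind forecast that the transition state would be early does not hold: judged by how far the bond changes have come, the transition state is central.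

How high does the energy stand there? The calculation finds a 33.9 kcal/mol barrier in electronic energy above the minimum at the reactant end of the path at B3LYP-D3(BJ)/def2-SVP in the gas phase, and beside it stands a 36.9 kcal/mol barrier in electronic energy above the minimum at the reactant end of the path at ωB97M-V/def2-TZVP//B3LYP-D3(BJ)/def2-SVP in the gas phase. On the height of the climb, the blind forecast of 14.0 kcal/mol for the barrier in electronic energy above the minimum at the reactant end of the path at B3LYP-D3(BJ)/def2-SVP in the gas phase lies 19.9 kcal/mol under the calculated value.

Do the two bonds to C8 change together or one after the other? At the transition state, C4-C8 is less advanced than C2-C8. Along the path, C2-C8 is half changed at 39% of the stretch of the path in which the bonds change, and C4-C8 is half changed at 55% of that stretch. The blind forecast that C4-C8 would change before C2-C8 along the path has the numbers leaning against it: they put C2-C8 ahead, though not by enough on every measure for a firm call. Turning to the shape of the path, the forecast that the path would run in one stage holds: along the path the bonds change in one stage.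

On the product side of the saddle point the same two bonds come into view again. 73% into the stretch of the path in which the bonds change, the electronic energy at B3LYP-D3(BJ)/def2-SVP in the gas phase stands at 29.4 kcal/mol above the minimum at the reactant end of the path; C2-C8 is 2.47 Å long (bond order 0.13), C4-C8 is 2.24 Å long (0.21). At 73% of that stretch the path is not yet at its end: the energy there lies 20.3 kcal/mol above the minimum at the product end of the path. The complete step carries a 9.1 kcal/mol reaction energy in electronic energy between the minima at the two ends of the path at B3LYP-D3(BJ)/def2-SVP in the gas phase. The forecast of a large driving force does not hold in electronic energy at this level, where the step is uphill.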